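How high is the barrier for pushing carbon dioxide out of this ring, and how much does that number depend on the level of theory?

Let us begin with the bonds, and keep the labelled step in front of us: `C[C@H:4]1[CH:8]=[C:5](OC(F)(F)F)[CH2:7][C:6](=O)[O:9]1>>C/[CH:4]=[CH:8]\[C:5](OC(F)(F)F)=[CH2:7].O=[C:6]=[O:9]`. Two bonds have to break, C7-C6 and C4-O9. No bond forms between atoms that were apart. The other changes are changes of order: C7-C5 rises to a double bond, C8-C4 rises to a double bond, O9-C6 rises to a double bond, and C5-C8 drops to a single bond. Now look at the atoms. The reactant is a ring of six atoms: O9, C4, C8, C5, C7 and C6. C6 leaves with O9 and its carbonyl oxygen as carbon dioxide. C4, C8, C5 and C7 stay joined as the four-carbon chain of the diene, with the methyl group on C4 and the trifluoromethoxy group on C5.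

The step drawn here, read from left to right, is a retro-hetero-Diels-Alder loss of carbon dioxide from a 3,6-dihydro-2-pyranone to a diene.

The saddle point and the minima on both sides were optimised at B3LYP-D3(BJ)/def2-SVP in gas phase, and each other level is a single point on those structures. That leaves three questions for us. How high is the barrier? What does each single point give for it? And where do the two sides of the step lie relative to each other?

What follows is electronic energy at B3LYP-D3(BJ)/def2-SVP in the gas phase wherever nothing else is named, with each barrier counted from the reactant at its lowest located minimum. For the climb to the saddle point, the calculation gives a barrier of 40.3 kcal/mol in electronic energy above the reactant at its lowest located minimum at B3LYP-D3(BJ)/def2-SVP in the gas phase. The first single point gives a barrier of 41.4 kcal/mol in electronic energy above the reactant at its lowest located minimum at B3LYP/def2-SVP//B3LYP-D3(BJ)/def2-SVP in the gas phase. The second single point comes to a barrier of 46.7 kcal/mol in electronic energy above the reactant at its lowest located minimum at M06-2X/6-311+G(d,p)//B3LYP-D3(BJ)/def2-SVP in the gas phase. The third comes to a barrier of 46.3 kcal/mol in electronic energy above the reactant at its lowest located minimum at ωB97M-V/def2-TZVP//B3LYP-D3(BJ)/def2-SVP in the gas phase.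

Now set the diene and carbon dioxide against the ring. The optimised structures themselves have a reaction energy of 3.4 kcal/mol in electronic energy between the separate, relaxed molecules of the two sides at B3LYP-D3(BJ)/def2-SVP in the gas phase. The first single point has a reaction energy of -1.1 kcal/mol in electronic energy between the separate, relaxed molecules of the two sides at B3LYP/def2-SVP//B3LYP-D3(BJ)/def2-SVP in the gas phase. The second has a reaction energy of 3.6 kcal/mol in electronic energy between the separate, relaxed molecules of the two sides at M06-2X/6-311+G(d,p)//B3LYP-D3(BJ)/def2-SVP in the gas phase. The third has a reaction energy of 4.1 kcal/mol in electronic energy between the separate, relaxed molecules of the two sides at ωB97M-V/def2-TZVP//B3LYP-D3(BJ)/def2-SVP in the gas phase.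

Back to the barrier, then, for your second question: how far does each single point stand from the starting figure? We take them in the same order. For the first, set against B3LYP-D3(BJ)/def2-SVP, B3LYP/def2-SVP//B3LYP-D3(BJ)/def2-SVP raises the barrier, counted from the reactant at its lowest located minimum, by 1.1 kcal/mol, both in electronic energy in the gas phase. For the second, set against B3LYP-D3(BJ)/def2-SVP, M06-2X/6-311+G(d,p)//B3LYP-D3(BJ)/def2-SVP raises the barrier, counted from the reactant at its lowest located minimum, by 6.4 kcal/mol, both in electronic energy in the gas phase. For the third, set against B3LYP-D3(BJ)/def2-SVP, ωB97M-V/def2-TZVP//B3LYP-D3(BJ)/def2-SVP raises the barrier, counted from the reactant at its lowest located minimum, by 6.0 kcal/mol, both in electronic energy in the gas phase.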